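In `c1csc([C:6]#[N+:9][O-:3])c1`, a thiophene ring sits on C6, C6 is triple-bonded to N9, and N9 carries O3. In `CC[C:5](C)=[CH2:8]`, C5 bears a methyl and an ethyl group, while C8 is a bare methylene end. These two molecules give `CC[C@:5]1(C)[C:6](c2cccs2)=[N:9][O:3][CH2:8]1`, with the thiophene ring still on C6 and the methyl and ethyl groups still on C5. Two bonds form, C6-C5 and O3-C8, and they close a ring of five atoms: C5, C6, N9, O3 and C8. C5-C8 drops to a single bond, and C6-N9 drops to a double bond. As drawn, from left to right, this step is a 1,3-dipolar cycloaddition of a nitrile oxide to an alkene.

How high is the barrier of this step? How far does that figure move with the kind of energy, with the level of theory and with the medium? What follows is electronic energy at ωB97M-V/def2-TZVP on geometries from B3LYP-D3(BJ)/def2-SVP in the gas phase, with each barrier counted from the separated molecules, wherever nothing else is named. The step faces a 16.3 kcal/mol barrier in electronic energy above the separated molecules at ωB97M-V/def2-TZVP//B3LYP-D3(BJ)/def2-SVP in the gas phase. The next rung of the ladder of energies is a 17.1 kcal/mol barrier in electronic energy with zero-point energy above the separated molecules at ωB97M-V/def2-TZVP//B3LYP-D3(BJ)/def2-SVP in the gas phase. Then comes a 16.7 kcal/mol barrier in enthalpy above the separated molecules at ωB97M-V/def2-TZVP//B3LYP-D3(BJ)/def2-SVP in the gas phase. The first free-energy value is a 29.8 kcal/mol barrier in free energy (harmonic, 1 atm) above the separated molecules at ωB97M-V/def2-TZVP//B3LYP-D3(BJ)/def2-SVP in the gas phase. With the treatment of the low modes comes a 30.6 kcal/mol barrier in free energy (low modes after Grimme, 1 atm) above the separated molecules at ωB97M-V/def2-TZVP//B3LYP-D3(BJ)/def2-SVP in the gas phase. A standard state is the reference concentration of each dissolved species to which a free energy refers. The change of standard state gives a 27.9 kcal/mol barrier in free energy (harmonic, 1 M) above the separated molecules at ωB97M-V/def2-TZVP//B3LYP-D3(BJ)/def2-SVP in the gas phase. With both the low modes and the standard state treated in this way, the calculation arrives at a 28.7 kcal/mol barrier in free energy (low modes after Grimme, 1 M) above the separated molecules at ωB97M-V/def2-TZVP//B3LYP-D3(BJ)/def2-SVP in the gas phase.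

The level of theory is the next thing to vary, on unchanged geometries: the barrier in electronic energy above the separated molecules in the gas phase, always with the saddle point and the minima on both sides as optimised at B3LYP-D3(BJ)/def2-SVP, comes to 12.0 kcal/mol at B3LYP-D3(BJ)/def2-SVP, 20.2 kcal/mol at M06-2X/def2-TZVP, 14.7 kcal/mol at PBE0-D3(BJ)/def2-TZVP, 18.7 kcal/mol at ωB97X-D/def2-TZVP and 16.3 kcal/mol at ωB97M-V/def2-TZVP. Each of these levels can also be set against the level of the geometries. With B3LYP-D3(BJ)/def2-SVP as the reference, M06-2X/def2-TZVP//B3LYP-D3(BJ)/def2-SVP gives a barrier, counted from the separated molecules, that is 8.2 kcal/mol higher, in electronic energy in the gas phase. Likewise, with B3LYP-D3(BJ)/def2-SVP as the reference, PBE0-D3(BJ)/def2-TZVP//B3LYP-D3(BJ)/def2-SVP gives a barrier, counted from the separated molecules, that is 2.7 kcal/mol higher, in electronic energy in the gas phase. In the third case, with B3LYP-D3(BJ)/def2-SVP as the reference, ωB97X-D/def2-TZVP//B3LYP-D3(BJ)/def2-SVP gives a barrier, counted from the separated molecules, that is 6.7 kcal/mol higher, in electronic energy in the gas phase.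

The medium comes last, with two solvents and two continuum models for each. At B3LYP-D3(BJ)/def2-SVP, in electronic energy, a conductor-like polarizable continuum model of acetonitrile in place of the gas phase moves the barrier, counted from the separated molecules, by 1.0 kcal/mol: the two values count as about the same. With the second model, at B3LYP-D3(BJ)/def2-SVP, in electronic energy, the SMD (solvation model based on density) continuum model of acetonitrile in place of the gas phase raises the barrier, counted from the separated molecules, by 1.4 kcal/mol. For the other solvent, at B3LYP-D3(BJ)/def2-SVP, in electronic energy, a conductor-like polarizable continuum model of toluene in place of the gas phase moves the barrier, counted from the separated molecules, by 0.6 kcal/mol: the two values count as about the same. With its second model, at B3LYP-D3(BJ)/def2-SVP, in electronic energy, the SMD (solvation model based on density) continuum model of toluene in place of the gas phase raises the barrier, counted from the separated molecules, by 1.8 kcal/mol.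

The step ends with a reaction energy of -33.2 kcal/mol in electronic energy between the minima at the two ends of the path at B3LYP-D3(BJ)/def2-SVP in the gas phase. The path also has a reaction energy of -42.3 kcal/mol in electronic energy between the minima at the two ends of the path at ωB97M-V/def2-TZVP//B3LYP-D3(BJ)/def2-SVP in the gas phase.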